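Which bonds have to be made and which broken to turn these two molecules into the ring in `Fc1c(F)c(F)c([C:8]#[N+:4][S-:5])c(F)c1F.CO[C:6]#[C:2]C>>CO[c:6]1[c:8](-c2c(F)c(F)c(F)c(F)c2F)[n:4][s:5][c:2]1C`?

As drawn, from left to right, this step is a 1,3-dipolar cycloaddition of a nitrile sulfide to an alkyne.

Two bonds have to be made, C8-C6 and S5-C2. Two others stay in place between the same atoms and change their drawn order: C8-N4 and C6-C2, each a triple bond on the left of the arrow and each a ring bond on the right. Every pair of atoms bonded on the left stays bonded on the right, so nothing breaks outright.

Take the two molecules in turn. The first is the nitrile sulfide. Its chain of three atoms runs C8, N4, S5. C8 carries a benzene ring with five fluorine atoms, the pentafluorophenyl group, and is triply bonded to N4. N4 bears a formal positive charge and is singly bonded to S5, which bears a formal negative charge. S5 is the end of the chain and has nothing else on it. The second molecule is the alkyne, and its two carbons differ. C6 bears a methoxy group through oxygen, C2 bears a methyl group, and neither carries a hydrogen. Those two carbons are joined by the triple bond C6-C2.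

Now pair the ends. The chain offers C8 and S5, and the alkyne offers C6 and C2. As drawn, C8 bonds to the methoxy carbon C6 and S5 bonds to the methyl carbon C2. Three atoms from one molecule and two from the other then close a ring.

What is new in the product is a five-membered ring of C8, N4, S5, C2 and C6, an isothiazole, with no formal charge left on N4 or S5. C8 now bears its pentafluorophenyl group beside the methoxy group on C6, and C2, bonded to S5, keeps its methyl group.

B3LYP-D3(BJ)/def2-SVP for energies, geometries and harmonic frequencies alike, ideal gases at 298.15 K and 1 atm each; in this class two molecules meet at the saddle point, and barriers count from the separated molecules. Added here are the changes in zero-point energy and thermal enthalpy and the entropy term, which is minus the temperature times the change in entropy. 7.5 kcal/mol in electronic energy, 20.8 kcal/mol in free energy: a correction of +13.3 kcal/mol. Two molecules become one unit at the saddle point, so free motion turns into vibration: the entropy term alone comes to +13.0 kcal/mol. Four in five of 337 counted reactions of the class show a correction from +10.6 kcal/mol to +13.8 kcal/mol, median +12.0 kcal/mol; here it lies inside that range. For a further reaction of the class: its electronic barrier plus 12.0 kcal/mol, margin 1.8 kcal/mol: enough in at least four of five counted reactions. Here: 7.5 kcal/mol plus 12.0 kcal/mol makes 19.5 kcal/mol, against 20.8 kcal/mol computed: 1.3 kcal/mol apart, inside the margin.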